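Two new carbon-carbon bonds have to be made in `[CH2:2]=[CH:6][CH:9]=[CH2:5].COC(=O)[C:4](CO)=[CH2:3]>>COC(=O)[C@:4]1(CO)[CH2:5][CH:9]=[CH:6][CH2:2][CH2:3]1`: C2-C3 and C5-C4. In the same step C2-C6, C9-C5 and C3-C4 each drop to a single bond, and C6-C9 rises to a double bond. The drawn product `COC(=O)[C@:4]1(CO)[CH2:5][CH:9]=[CH:6][CH2:2][CH2:3]1` is a ring of six carbons: C2, C6, C9 and C5 come from the diene `C=CC=C`, and C3 and C4 come from the dienophile `C=C(CO)C(=O)OC`. All four members of the series build their ring this way from the same diene, and in every member the reacting atoms form a ring of six atoms at the transition state.

What changes is one group on C4. That carbon carries the ester group in every member, and beside it stands hydroxymethyl in the dienophile above, chloro in `[CH2:3]=[C:4](Cl)C(=O)OC`, methylthio in `[CH2:3]=[C:4](SC)C(=O)OC` and bromo in `[CH2:3]=[C:4](Br)C(=O)OC`. C3, the other end of the same double bond, is a methylene end in all four. The varied group therefore sits directly on a reacting atom, the carbon where C5-C4 closes. By the atom attached to C4, the four fall into three kinds: chloro and bromo put a halogen there, methylthio puts a sulfur there, and hydroxymethyl puts a carbon there, with its oxygen on that carbon.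

With these four dienophiles on the shelf, what does swapping the group on C4 change? The height of the climb to the transition state is the obvious thing to ask about. The setting, unless another is named: electronic energy, ωB97M-V/def2-TZVP//B3LYP-D3(BJ)/def2-SVP, the gas phase, with a barrier measured from the separated molecules. Each member's transition state is the exo one; the endo paths are not compared here. Start with the hydroxymethyl and chloro dienophiles: the barrier in electronic energy above the separated molecules at ωB97M-V/def2-TZVP//B3LYP-D3(BJ)/def2-SVP in the gas phase for the hydroxymethyl member, 18.2 kcal/mol, and that for the chloro member, 17.9 kcal/mol, are about the same. Now the methylthio and bromo dienophiles: the barrier in electronic energy above the separated molecules at ωB97M-V/def2-TZVP//B3LYP-D3(BJ)/def2-SVP in the gas phase for the methylthio member, 17.0 kcal/mol, and that for the bromo member, 17.5 kcal/mol, are about the same. Across the series the calculation arrives at a range of 1.2 kcal/mol between the lowest and the highest value of the barrier in electronic energy above the separated molecules at ωB97M-V/def2-TZVP//B3LYP-D3(BJ)/def2-SVP in the gas phase in the series.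

Which other quantity moves from member to member? Take the energy of the whole reaction, from the separate molecules to the ring. For the complete change, in rising order of the reaction energy in electronic energy between the separate, relaxed molecules of the two sides at ωB97M-V/def2-TZVP//B3LYP-D3(BJ)/def2-SVP in the gas phase: the bromo member, -50.3 kcal/mol, and the chloro member, -49.5 kcal/mol, about the same; the methylthio member, -48.3 kcal/mol; the hydroxymethyl member, -47.2 kcal/mol.

The reading now turns to bond orders and charges, and bond orders are Wiberg bond orders in the IAO basis and charges are IAO charges, at B3LYP-D3(BJ)/def2-SVP. How far have the two new bonds come at the saddle point? Across the series, the transition state is early in all four members. For the two halogens, the two forming bonds have made 35% of their change in bond order on average at the transition state of the chloro member, and the two forming bonds have made 35% of their change in bond order on average at the transition state of the bromo member. For the other two dienophiles, the two forming bonds have made 33% of their change in bond order on average at the transition state of the hydroxymethyl member, and the two forming bonds have made 31% of their change in bond order on average at the transition state of the methylthio member.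

The dienophile has two unlike ends: C3 is the methylene end, and C4 holds both groups. Which of the two new bonds has come further? At the transition state of the chloro member, C5-C4 is less advanced than C2-C3, and at the transition state of the bromo member, C2-C3 is further along than C5-C4. The picture for the remaining pair reads in the same terms: at the transition state of the hydroxymethyl member, C5-C4 is less advanced than C2-C3, and at the transition state of the methylthio member, C2-C3 is further along than C5-C4. How evenly do the two bonds come on in each member? In rising order of the synchronicity at the transition state: the methylthio member, 0.40; the bromo member, 0.68, and the chloro member, 0.69, and the hydroxymethyl member, 0.73, about the same.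

The charges at the reacting carbons are the remaining thing to look at, beginning with the carbon that bears the varied group. Where does C4 stand at the transition state? In rising order of the charge on C4 at the transition state: the methylthio member, -0.20 e; the bromo member, -0.13 e; the hydroxymethyl member, -0.08 e, and the chloro member, -0.07 e, about the same. And C5, the diene end bound for C4? In rising order of the charge on C5 at the transition state: the methylthio member, -0.30 e; the bromo member, -0.25 e, and the chloro member, -0.25 e, and the hydroxymethyl member, -0.25 e, about the same. The other new bond joins C2 and C3. The methylthio member has C2 with a charge of -0.24 e at the transition state of the methylthio member and C3 with a charge of -0.24 e. The chloro member has C2 with a charge of -0.25 e at the transition state of the chloro member and C3 with a charge of -0.25 e.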